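`C[C:9](=N)[CH3:6].C[NH:7]N`

Bonds to sort out: H7-C6 and N7-C9 have to be made, N7-H7 and C6-C9 have to be broken, all in `C[C:9](=N)[CH3:6].C[NH:7]N>>[H]/N=[C:9](/C)[N:7](C)N.[CH4:6]`. In this step, as in every member of its class, a carbon-hydrogen bond forms, a carbon-nitrogen bond forms, a carbon-carbon bond breaks and a hydrogen-nitrogen bond breaks; the members are steps that start from two molecules, all from a public data set and recomputed here. Membership goes by the changing bonds and by which of them share an atom, not by what else the molecules bear; the largest member has 10 non-hydrogen atoms.

Now the two molecules, as drawn. The first, `C[C:9]([CH3:6])=N`, is the imine of acetone. Its central carbon is C9, double-bonded to a nitrogen that carries one hydrogen, and it bears two methyl groups. One of those methyl groups is C6, with its three hydrogens; the other has no label. The second molecule, `C[NH:7]N`, is methylhydrazine. Note for later: the reacting nitrogen N7 is the substituted one, and it bears the methyl group, the amino group and H7. Both molecules are neutral, and no formal charge appears anywhere in the drawing. At the saddle point the reacting atoms C9, N7, H7 and C6 form a ring of four atoms. New in the larger product, `[H]/N=[C:9](/C)[N:7](C)N`, is the N7-C9 bond: C9 now bears N7 where C6 stood, and N7 bears C9 where H7 stood. The H7-C6 bond is new in the other product, methane, `C`.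

Geometries from B3LYP-D3(BJ)/def2-SVP; on them electronic energies in the gas phase, barriers from the separated molecules. Between M06-2X/def2-TZVP and ωB97M-V/def2-TZVP this step's barrier moves by +0.3 kcal/mol: from 72.1 kcal/mol to 72.4 kcal/mol. Eight of ten of the 90 steps of its class computed alike show a move between +0.1 kcal/mol and +1.1 kcal/mol, with a median of +0.6 kcal/mol: this step lies inside that span. With the median of the class added, the barrier at M06-2X/def2-TZVP met the one at ωB97M-V/def2-TZVP within 0.5 kcal/mol in eight of ten or more of the counted steps; the same sum and allowance serve for a next step computed alike. With nothing added this step's barriers at M06-2X/def2-TZVP and at ωB97M-V/def2-TZVP lie 0.3 kcal/mol apart; the class's median added gives a sum of 72.7 kcal/mol, 0.3 kcal/mol away: within the allowance. This step is itself among the 90 steps counted.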